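`[CH:8]#[N+:1][O-:2].C/[CH:6]=[N:5]/c1ccccc1`

Which ring of atoms holds the bonds that change? At the transition state the reacting atoms C8, N1, O2, C6 and N5 form a ring of five atoms, in the reaction drawn as `[CH:8]#[N+:1][O-:2].C/[CH:6]=[N:5]/c1ccccc1>>C[C@@H:6]1[O:2][N:1]=[CH:8][N:5]1c1ccccc1`.

The step drawn here, read from left to right, is a 1,3-dipolar cycloaddition of a nitrile oxide to an imine.

What does the first molecule bring to that ring? The nitrile oxide `[CH:8]#[N+:1][O-:2]` brings three atoms in a row. C8 bears one hydrogen and is joined to N1 by a triple bond. N1 carries a formal positive charge and is joined by a single bond to O2, which carries a formal negative charge. This molecule bears no other group.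

What does the second molecule bring? The imine `C/[CH:6]=[N:5]/c1ccccc1` brings two atoms, joined by a double bond. C6 bears a methyl group and one hydrogen, and N5 bears a phenyl group. As drawn, the methyl group and the phenyl group stand on opposite sides of the double bond.

Which bonds are made? Two bonds form, each between an end of the nitrile oxide and an end of the imine. C8-N5 forms between the carbon of the nitrile oxide and the nitrogen of the imine. O2-C6 forms between the oxygen of the nitrile oxide and the carbon of the imine.

What becomes of the multiple bonds? C8-N1, a triple bond as drawn, drops to a double bond. N5-C6 drops to a single bond.

What is new in the product? The product `C[C@@H:6]1[O:2][N:1]=[CH:8][N:5]1c1ccccc1` has a new ring, and neither N1 nor O2 carries a formal charge in it. C6 now bears the methyl group, one hydrogen, O2 and N5, and is drawn as a stereocentre.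

B3LYP-D3(BJ)/def2-SVP, gas phase, for energies, geometries and harmonic frequencies alike; in this class two molecules meet at the saddle point, and both barriers count from the separated molecules.

The energy that vibrations keep at absolute zero, the zero-point energy, differs between starting point and saddle point: that difference is added.

In electronic energy 8.0 kcal/mol, with zero-point energy 9.5 kcal/mol: this reaction's correction comes to +1.5 kcal/mol.

Over 57 counted reactions of the class: a median of +0.8 kcal/mol, +0.5 kcal/mol to +1.4 kcal/mol for four in five.

A margin of 0.6 kcal/mol around the electronic barrier plus 0.8 kcal/mol took in at least four in five of these reactions: keep it for a further reaction.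

Here: 8.0 kcal/mol plus 0.8 kcal/mol makes 8.8 kcal/mol, against 9.5 kcal/mol computed: 0.7 kcal/mol apart, outside the margin.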